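I begin with the drawing. `O=c1n(CCC)c2[nH][c:8]([C@@H:1]3[C@H:9]([CH2:3][CH2:7][CH2:2][CH2:4]3)[C:6](=[O:5])O)nc2c(=O)n1CCC` I enter at a propyl chain on a ring nitrogen and walk inward. That nitrogen belongs to a six-membered ring holding two carbonyl groups and a second nitrogen with its own propyl chain. This ring is fused to a five-membered ring with two nitrogens, one of them carrying a hydrogen. Between those nitrogens sits C8, and C8 is bonded to C1 of a cyclohexane ring. I trace that ring as C1-C4-C2-C7-C3-C9, and C9 is bonded back to C1. C4, C2, C7 and C3 are plain methylene groups. C1 and C9 are the stereocentres, each with one hydrogen and one substituent. C9 carries C6, the carbon of a carboxylic acid, with O5 doubly bonded to it and a hydroxyl beside it. The two substituents stand on neighbouring ring carbons, and I keep my eye on both.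

The motion is a cyclohexane ring leaving its chair. I now list what the drawing leaves open. The neural network potential OrbMol v2 produced the structures and energies. Which way do C8 and C6 point at the start? Where does the ring go from there? Does the acid group stay put? What happens to the puckering? What does the climb cost? Does the path reach the other chair?

C8 on C1 is equatorial and C6 on C9 is equatorial in the starting chair. The two minima are a chair and a twist-boat. The group joined through C9-C6 turns as well. The ring's puckering amplitude goes from 0.58 Å in the chair to 0.58 Å at the transition state and to 0.79 Å in the twist-boat.

I turn to the energies. The scale is gas-phase electronic energy, from the first minimum, unless said otherwise. The climb takes a 10.7 kcal/mol barrier in electronic energy. The barrier comes from one initial conformer. I write down 11.1 kcal/mol as the free energy of activation at 298 K (Grimme's treatment of low modes). The potential approximates ωB97M-V with def2-TZVPD. Counted from the start, the final form is 4.8 kcal/mol higher in electronic energy. I also log 5.9 kcal/mol in electronic energy for the reverse step. The free energy of the step at 298 K comes to 4.9 kcal/mol. The inverted chair lies beyond this step and was not computed.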